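`Fc1cc(F)cc([C:8]#[C:2][CH2:5][S:7][CH:9]=[CH2:1])c1`

The aryl ring, a phenyl ring with two fluorine atoms placed meta to its point of attachment, sits on C8. C8 is one carbon of the alkyne, and C2 is the other. C2 carries the methylene carbon C5, and C5 is bonded to the sulfur atom S7, so one carbon stands between the alkyne and the sulfur. S7 also bears a vinyl group: C9, with one hydrogen, is bonded directly to the sulfur, and C1 is its terminal methylene carbon. The sulfur thus has a propargyl arm on one side and a vinyl arm on the other. The reaction as drawn is `Fc1cc(F)cc([C:8]#[C:2][CH2:5][S:7][CH:9]=[CH2:1])c1>>Fc1cc(F)cc([C:8]([CH2:1][CH:9]=[S:7])=[C:2]=[CH2:5])c1`.

The step drawn here, read from left to right, is a propargyl Claisen-type [3,3]-sigmatropic rearrangement to an allene.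

Set the two sides against each other and the changes can be read off. On the right, C8 holds the aryl ring, C1 and a double bond to C2. C2 is the central carbon of the allene, and C5 is its terminal methylene carbon. C1 is now a methylene carbon between C8 and C9, and S7 is bonded to C9 alone. The new bond is C1-C8, and the bond that breaks is S7-C5. As drawn, C9-S7 rises to a double bond, C5-C2 rises to a double bond and C1-C9 drops to a single bond, while C2-C8 goes from triple to double. The chain C1, C9, S7, C5, C2, C8 holds six atoms, so joining its two ends closes a ring of six. The reacting atoms form that ring at the transition state.

For everything that comes, energies are given in electronic energy at B3LYP-D3(BJ)/def2-SVP in the gas phase and a barrier is counted from the minimum at the reactant end of the path, unless something else is named. Bond orders are Wiberg bond orders in the IAO basis and charges are IAO charges. The path has a single stage.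

How far apart do C1 and C8 stand along the path, and how long is S7-C5? In the calculation, once 25% of the stretch of the path in which the bonds change lies behind, the electronic energy at B3LYP-D3(BJ)/def2-SVP in the gas phase has come to 16.3 kcal/mol above the minimum at the reactant end of the path; C1-C8 measures 2.44 Å (bond order 0.11), S7-C5 measures 2.11 Å (0.74).

Where does the transition state lie? The transition state is reached at 47% of the stretch of the path in which the bonds change.

And where does it lie when judged by the bond orders? Early or late is judged here by the bond orders: on average the two forming and breaking bonds have come 47% of their way at the transition state (early under 40%, late over 60%), which makes it central; the place on the way, in per cent of the stretch, is a second measure.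

How high does the transition state stand? The calculation arrives at a barrier that comes to 22.8 kcal/mol in electronic energy above the minimum at the reactant end of the path at B3LYP-D3(BJ)/def2-SVP in the gas phase. Beside it stands a barrier that comes to 28.9 kcal/mol in electronic energy above the minimum at the reactant end of the path at ωB97M-V/def2-TZVP//B3LYP-D3(BJ)/def2-SVP in the gas phase.

Past the transition state, what has become of C1-C8 and S7-C5? Along the computed path, once 98% of the stretch of the path in which the bonds change lies behind, the electronic energy at B3LYP-D3(BJ)/def2-SVP in the gas phase has come to 3.5 kcal/mol above the minimum at the reactant end of the path; C1-C8 measures 1.57 Å (bond order 0.91), S7-C5 measures 2.96 Å (0.04). From the point at 98% of that stretch the energy has 10.1 kcal/mol yet to fall to the minimum at the product end of the path. In the calculation the step has a -6.6 kcal/mol reaction energy in electronic energy between the minima at the two ends of the path at B3LYP-D3(BJ)/def2-SVP in the gas phase.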